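`Fc1ccc([C:6]#[N+:5][CH2-:3])cc1.c1ccc([C:4]#[CH:9])nc1`

Which groups sit at the reacting atoms? A para-fluorophenyl group sits on C6 and a pyridine ring sits on C4 in the step drawn as `Fc1ccc([C:6]#[N+:5][CH2-:3])cc1.c1ccc([C:4]#[CH:9])nc1>>Fc1ccc([C:6]2=[N:5][CH2:3][C:4](c3ccccn3)=[CH:9]2)cc1`. The step drawn here, read from left to right, is a 1,3-dipolar cycloaddition of a nitrile ylide to an alkyne.

What is each molecule? The nitrile ylide is a chain of three atoms, C6, N5 and C3. C6 bears the aryl group and is joined to N5 by a triple bond. N5 carries the formal positive charge. C3 is a methylene end with two hydrogens and the formal negative charge, and a single bond joins it to N5. The alkyne is terminal: a triple bond joins C4 and C9, C9 bears one hydrogen, and C4 bears the pyridine ring through the ring carbon next to the ring nitrogen.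

Which bonds change? Two bonds form. C6-C9 joins the aryl-bearing carbon of the ylide to the terminal carbon of the alkyne, and C3-C4 joins the methylene end to the carbon that bears the pyridine ring. C9-C4 drops to a double bond, and the carbon-nitrogen triple bond becomes a double bond.

What is new in the product? It carries no formal charges, and its new ring has five atoms: C6, N5, C3, C4 and C9. C3 now has N5 and C4 as its ring neighbours, and C9 is a ring carbon bonded to C6 and C4.

The geometries come from B3LYP-D3(BJ)/def2-SVP; the barriers, electronic energies in the gas phase, count from the separated molecules. This step's barrier is 2.1 kcal/mol at B3LYP-D3(BJ)/def2-SVP and 4.2 kcal/mol at B3LYP-D3(BJ)/def2-TZVP: it moves by +2.1 kcal/mol. In its class the 415 steps computed alike have a median move of +1.6 kcal/mol; between +1.3 kcal/mol and +2.2 kcal/mol fall eight of ten moves: this step lies inside that span. On a next step computed alike the B3LYP-D3(BJ)/def2-SVP barrier and the class's median together estimate the barrier that B3LYP-D3(BJ)/def2-TZVP would give, allowance 0.6 kcal/mol: among the steps counted the allowance covered eight of ten or more. With no median added, this step's two barriers, 2.1 kcal/mol and 4.2 kcal/mol, are 2.1 kcal/mol apart; counting the median in, the sum is 3.7 kcal/mol, the distance 0.5 kcal/mol: within the allowance. This step is one of the 415 steps counted.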